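Bonds to make and break, read off `CCO[CH2:1][C:8][Cl:7]>>CCO/[CH:1]=[CH:8]\[Cl:7]`: H1-C8 forms and H1-C1 breaks. As drawn, from left to right, this step is a 1,2-shift of hydrogen in a singlet carbene.

Left side first. The reactant `CCO[CH2:1][C:8][Cl:7]` is a carbene with a chain of two carbons, C1 and C8, an ethoxy group at one end and a chlorine at the other. C1 is a methylene carbon: it holds the ethoxy oxygen, C8, H1 and a second hydrogen. C8 is the carbene carbon, with two bonds, one to C1 and one to Cl7, and it carries no hydrogen. Right side next. The product `CCO/[CH:1]=[CH:8]\[Cl:7]` is an alkene with the ethoxy group on one alkene carbon and chlorine on the other. C1-C8 rises to a double bond. C1 there holds the oxygen and one hydrogen; C8 holds Cl7 and the former H1. As drawn, the oxygen and Cl7 stand cis across the double bond.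

The comparison is of electronic energies in the gas phase; both levels are run on one set of geometries, from B3LYP-D3(BJ)/def2-SVP; reaction energies are differences between the reactant and the product, each at its lowest located minimum. From B3LYP-D3(BJ)/def2-SVP to ωB97M-V/def2-TZVP this step's reaction energy goes from -62.8 kcal/mol to -59.5 kcal/mol; the shift is +3.3 kcal/mol. Within the class, over 117 counted steps, the same change of level shifts the reaction energy by +3.7 kcal/mol in the median, by +2.6 kcal/mol to +5.4 kcal/mol in eight of ten; among those counted, this step lies inside that span. As to a further step of the class, add 3.7 kcal/mol to its reaction energy at B3LYP-D3(BJ)/def2-SVP to estimate the one at ωB97M-V/def2-TZVP, allowing 1.7 kcal/mol, that span's farthest reach from its median; it is the shift's spread that the margin measures: how near either level comes to the true value is another matter. Worked on this step, -62.8 kcal/mol plus 3.7 kcal/mol makes -59.1 kcal/mol; the value computed at ωB97M-V/def2-TZVP is -59.5 kcal/mol; the two values lie 0.4 kcal/mol apart, inside the margin.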